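Every bond to be made or broken here can be read by its atom labels off this drawing: `C/[N:1]=[N+:6](\C)[N-:4]C(=O)C(F)(F)F.C/[CH:9]=[CH:5]/OC(F)(F)F>>C[N:1]1[N:6](C)[N:4](C(=O)C(F)(F)F)[C@H:5](OC(F)(F)F)[C@H:9]1C`. The step drawn here, read from left to right, is a 1,3-dipolar cycloaddition of an azimine to an alkene. Two bonds have to be made, N1-C9 and N4-C5. No bond breaks outright. N1-N6 drops to a single bond, and C9-C5 drops to a single bond.

The azimine is a chain of three nitrogens. N1, at one end, carries a methyl group and is double-bonded to N6. N6, the middle nitrogen, carries the second methyl group and the formal plus charge. N4, at the other end, carries the formal minus charge and a trifluoroacetyl group, attached through its carbonyl carbon. In the alkene, C9 carries a methyl group and one hydrogen, while C5 carries a trifluoromethoxy group, attached through its oxygen, and one hydrogen. The methyl and trifluoromethoxy groups are drawn trans across the double bond.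

The drawing joins the methyl-bearing nitrogen N1 to the methyl-bearing carbon C9, and the acylated nitrogen N4 to the oxygen-bearing carbon C5. The atoms N1, N6, N4, C5 and C9 make up the five-membered ring of the product, which carries no formal charges. C5 and C9 are both drawn as stereocentres. The transition state of this step has the endo shape, with the methyl group on the alkene as the reference group.

Nothing was optimised in a solvent model: the gas-phase geometries are kept, and the energy in such a model is computed on them as they are; the level is B3LYP-D3(BJ)/def2-SVP throughout, and the kind of energy is electronic; barriers are heights above the separated molecules. For this step the calculation gives a barrier of 7.8 kcal/mol in the gas phase and of 10.5 kcal/mol in a conductor-like polarizable continuum model of toluene, and the shift is +2.7 kcal/mol. Looking at all 203 counted steps of this class, the barrier shifts by a median of +2.3 kcal/mol, in eight of ten steps by +1.0 kcal/mol to +3.5 kcal/mol; this step is one of the counted; it lies within that span. For a further step that belongs to this class, add 2.3 kcal/mol to its barrier in the gas phase to estimate the one in the conductor-like model of toluene, plus or minus 1.3 kcal/mol (so far does the span reach from its median); that margin is on the change of medium alone; with 1.3 kcal/mol of margin on 2.3 kcal/mol, eight cases of ten share the sign of the shift, while its size runs from +1.0 kcal/mol to +3.5 kcal/mol. Taking this step as the case, 7.8 kcal/mol plus 2.3 kcal/mol is 10.1 kcal/mol; in the conductor-like model of toluene the calculation finds 10.5 kcal/mol, and that leaves 0.4 kcal/mol, inside the margin; without the 2.3 kcal/mol of the rule the gap is 2.7 kcal/mol. B3LYP-D3(BJ)/def2-SVP puts this step's gas-phase barrier too low: on the same geometries ωB97M-V/def2-TZVP gives 17.9 kcal/mol.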